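`C[O:7][CH2:1]/[N:6]=[CH:2]\N`

Which groups actually sit on the reacting atoms? C1 is a methylene carbon that carries the methoxy oxygen O7 and is joined to N6. N6 is double-bonded to C2, and C2 bears an amino group and one hydrogen. The reaction as drawn is `C[O:7][CH2:1]/[N:6]=[CH:2]\N>>C[O:7][CH:2](N)[N:6]=[CH2:1]`. What must change can be read from the two sides: C2-O7 forms, C1-O7 breaks, C2-N6 drops to a single bond and C1-N6 rises to a double bond. C1, N6, C2 and O7 are the reacting atoms, and at the transition state they form a ring of four atoms.

What would someone expect who has only these structures? The forecaster reasoned that a four-centre shift would be an unfavourable arrangement for a concerted process. It thought that the amino group on C2 would push electron density toward C1 and help expel the methoxy group. The forecaster pictured a polarized transition state close to a tight ion pair. It argued that the gas phase would offer no support for that separation of charge. The forecaster concluded that the barrier would lie above ordinary ring closures and below a full heterolysis. It expected C1-O7 to change ahead of C2-O7. The forecaster reasoned that C1 would gain double-bond character while C2 would have to pyramidalize. It expected a product of comparable stability to the reactant, so it judged that the transition state would sit midway. One passage with a single saddle and no intermediate should complete the shift.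

Now the calculation. Throughout, energies are given in electronic energy at B3LYP-D3(BJ)/def2-SVP in the gas phase, unless something else is named, and a barrier is counted from the minimum at the reactant end of the path. The charges are IAO charges and the bond orders are of Wiberg's kind, in the IAO basis.

How far does O7 stand from C1 and from C2 on the way up? 25% into the stretch of the path in which the bonds change, the electronic energy at B3LYP-D3(BJ)/def2-SVP in the gas phase stands at 58.0 kcal/mol above the minimum at the reactant end of the path; C2-O7 is 2.30 Å long (bond order 0.14), C1-O7 is 1.86 Å long (0.63).

Where on the path does the saddle lie? The transition state lies at 42% of the stretch of the path in which the bonds change.

How high is that saddle? The calculation gives a barrier of 64.3 kcal/mol in electronic energy above the minimum at the reactant end of the path at B3LYP-D3(BJ)/def2-SVP in the gas phase. Beside it stands a barrier of 66.9 kcal/mol in electronic energy above the minimum at the reactant end of the path at ωB97M-V/def2-TZVP//B3LYP-D3(BJ)/def2-SVP in the gas phase. On the height of the climb, the blind forecast of 37.0 kcal/mol for the barrier in electronic energy above the minimum at the reactant end of the path at B3LYP-D3(BJ)/def2-SVP in the gas phase lies 27.3 kcal/mol under the calculated value. The blind forecast that the transition state would be central holds: judged by how far the bond changes have come, the transition state is central.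

Do C1-O7 and C2-O7 move as one, or does one run ahead? C1-O7 is further along than C2-O7 at the transition state; C1-O7 reaches half of its change at 36% of the stretch of the path in which the bonds change, and C2-O7 reaches half of its change at 57% of that stretch. As for the sequence, the blind forecast that C1-O7 would change before C2-O7 along the path has the numbers leaning in its favour: they put C1-O7 ahead, though not by enough on every measure for a firm call. The forecast that the path would run in one stage holds: the path runs in one stage.

And what remains of C1-O7 once the saddle is passed, and how long is C2-O7 by then? 96% into the stretch of the path in which the bonds change, the electronic energy at B3LYP-D3(BJ)/def2-SVP in the gas phase stands at 26.3 kcal/mol above the minimum at the reactant end of the path; C2-O7 is 1.59 Å long (bond order 0.80), C1-O7 is 2.48 Å long (0.02). At 96% of that stretch the path is not yet at its end: the energy there lies 14.2 kcal/mol above the minimum at the product end of the path. The step as a whole carries a 12.1 kcal/mol reaction energy in electronic energy between the minima at the two ends of the path at B3LYP-D3(BJ)/def2-SVP in the gas phase. At this level the product lies higher, relative to the reactant, than the forecaster's guess of comparable stability would put it.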